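Frontier orbital energies open this case, and the two molecules need names for that: partner A is `CCC/[C:1](C)=[S+:8]/[O-:3]`, which bears C1, O3 and S8, and partner B is `[CH:2]#[C:4]OC`, which bears C2 and C4. As a convention for all that comes, unless something else is named, barriers are counted from the separated molecules and given in electronic energy, in the gas phase, at B3LYP-D3(BJ)/def2-SVP. Partner A brings the HOMO of partner A at -6.4 eV and the LUMO of partner A at -1.7 eV. Partner B brings the HOMO of partner B at -6.6 eV and the LUMO of partner B at 1.3 eV. What these orbitals are asked to do comes from the drawing of the step: `CCC/[C:1](C)=[S+:8]/[O-:3].CO[C:4]#[CH:2]>>CCC[C@@:1]1(C)[S:8][O:3][CH:2]=[C:4]1OC`. The step drawn here, read from left to right, is a 1,3-dipolar cycloaddition of a sulfine (a thiocarbonyl oxide) to an alkyne. This sulfine has two forms, and this step starts from the one with the larger group on carbon across from the oxygen; its barrier and reaction energy count from that form alone.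

The structures can be read directly. In partner A, C1 bears a methyl and a propyl group and is double-bonded to S8, which carries the positive formal charge; S8 in turn holds O3, which carries the negative one. In partner B, C4 bears the methoxy group and C2 bears a hydrogen. Two bonds form, C1-C4 and O3-C2, and they close a five-membered ring of C1, S8, O3, C2 and C4. In that ring C1-S8 drops to a single bond, and C4-C2 drops to a double bond.

Several questions are open at this stage. Which pairing of occupied and empty orbitals lies closer? The gap from the HOMO of partner A to the LUMO of partner B, 7.7 eV, is larger than the gap from the HOMO of partner B to the LUMO of partner A, 4.9 eV. For the electron counts and bond changes that come next, the bond orders are of Wiberg's kind, in the IAO basis and the charges are IAO charges. How much net charge has passed between the molecules at the saddle point? The calculation places a net charge of 0.00 e on partner A at the transition state and a net charge of 0.00 e on partner B at the transition state.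

What does the saddle point look like? Its optimised structure has C1-C4 at 2.22 Å and O3-C2 at 2.17 Å at the transition state. Against these stand C1-C4 at 1.52 Å at the product end of the path and O3-C2 at 1.37 Å. How far have the new bonds come? The bond order of C1-C4 at the transition state, 0.32, and that of O3-C2, 0.30, are about the same. On average the two forming bonds stand at 31% of their change in bond order at the transition state, and the saddle point is early. Among the bonds drawn in the partners, the same structure has C1-S8 with a bond order of 1.29 at the transition state, C4-C2 with a bond order of 2.37 and S8-O3 with a bond order of 1.15. How many stages does the path have? Along the path the bonds change in one stage.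

Only now comes the question of cost. What does it take to bend the two molecules into shape, and what do they recover from each other? The 14.8 kcal/mol of electronic energy to distort partner A, the 11.9 kcal/mol of electronic energy to distort partner B and the electronic interaction energy of -12.7 kcal/mol between them add up to the barrier of 14.0 kcal/mol in electronic energy above the separated molecules at B3LYP-D3(BJ)/def2-SVP in the gas phase. Where does the step end? The calculation arrives at a -63.8 kcal/mol reaction energy between the separate, relaxed molecules of the two sides, in electronic energy at B3LYP-D3(BJ)/def2-SVP in the gas phase. The def2-SVP basis is too small for the bonds of oxidised sulfur. With the geometries unchanged, a better level, ωB97M-V/def2-TZVP, gives this step a barrier of 24.1 kcal/mol and a reaction energy of -53.3 kcal/mol.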